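What happens in `C1CC1[NH2+:5][BH3-:1].COC[CH:4]=[O:6]>>C1CC1[NH:5][BH2:1].COC[CH2:4][OH:6]`, how high is the barrier, and what does the transition state look like?

The forecaster thought that the amine borane would hand a hydride from B1 to C4 and a proton from N5 to O6 in one event. The forecaster pictured a single cyclic arrangement with both hydrogens in flight, and it reasoned that no charged intermediate should appear. Before we go on with that line of thought, let us read the drawing together.

As drawn, from left to right, this step is a transfer of two hydrogens from an amine borane to a carbonyl group.

Partner A is `[BH3-:1][NH2+:5]C1CC1`, which bears B1, N5, H5 and H1, and partner B is `COC[CH:4]=[O:6]`, which bears C4 and O6. In partner A, N5 carries the cyclopropyl group, H5, a further hydrogen and B1, while B1 carries H1 and two further hydrogens. The formal charges are plus on nitrogen and minus on boron. In partner B, C4 carries one hydrogen and the methoxymethyl group and is double-bonded to O6. So H5-N5 and B1-H1 must break, H5-O6 and H1-C4 must form, and C4-O6 drops to a single bond. On the right of the arrow N5 stays bound to B1, both formal charges are gone, and the second product is an alcohol with the former H1 on C4 and the former H5 on O6.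

Next the forecaster thought about the substituents. The cyclopropyl group was thought to make the proton on nitrogen a little more acidic. It thought the same group would also slightly reduce the hydridic character at boron. The forecaster reasoned that the methoxymethyl group would make C4 more electrophilic by induction. That should lower the cost of the arriving hydride. The forecaster judged an aldehyde to be a good hydride acceptor next to a ketone, and it expected the barrier to be eased by that as well.

For the transition state, the forecaster argued that hydride transfer would run ahead of proton transfer because B1-H1 should be weak and H5-N5 strong. It expected B1-H1 to be stretched past its normal length. H5-O6 should still be long at that point, with the proton nearer to N5. The forecaster concluded that a hydride partway across and a lagging proton would make the transition state central.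

Keep those expectations in mind while we go through the numbers one at a time. For everything that comes next, unless the sentence names something else, read every energy as enthalpy at ωB97M-V/def2-TZVP on geometries from B3LYP-D3(BJ)/def2-SVP in the gas phase and every barrier as measured from the complex of the two partners. The path has a single stage. The calculation gives a barrier of 9.9 kcal/mol above the complex of the two partners, in enthalpy at ωB97M-V/def2-TZVP//B3LYP-D3(BJ)/def2-SVP in the gas phase. The blind forecast of 22.0 kcal/mol for the barrier in enthalpy above the complex of the two partners at ωB97M-V/def2-TZVP//B3LYP-D3(BJ)/def2-SVP in the gas phase proved 12.1 kcal/mol too high. Beyond the transition state comes a reaction energy that comes to -17.0 kcal/mol between the minima at the two ends of the path, in enthalpy at ωB97M-V/def2-TZVP//B3LYP-D3(BJ)/def2-SVP in the gas phase.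

Now take the geometry, one bond at a time. Start at boron, where the optimised structures have a B1-H1 distance of 1.23 Å at the reactant end of the path and a B1-H1 distance of 1.36 Å at the transition state. The forecast of 1.38 Å for B1-H1 proved 0.02 Å too long, which counts as a hit. On the oxygen side stand an H5-O6 distance of 0.97 Å at the product end of the path and an H5-O6 distance of 1.41 Å at the transition state. The forecast of 1.45 Å for H5-O6 proved 0.04 Å too long, which counts as a hit. The bond that holds H5 to nitrogen has an H5-N5 distance of 1.03 Å at the reactant end of the path and an H5-N5 distance of 1.13 Å at the transition state. At carbon stand an H1-C4 distance of 1.11 Å at the product end of the path and an H1-C4 distance of 1.39 Å at the transition state.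

Lengths are one measure, and bonding gives us another. By bond order is meant the Wiberg bond order in the IAO basis, by charge the IAO charge, at B3LYP-D3(BJ)/def2-SVP. The two bonds to H5 carry an H5-N5 bond order of 0.63 at the transition state and an H5-O6 bond order of 0.26. The two bonds to H1 carry a B1-H1 bond order of 0.53 and an H1-C4 bond order of 0.41. Between the heavy atoms stand a C4-O6 bond order of 1.38 and a B1-N5 bond order of 0.89.

What about the electrons? On the frontier orbitals, the gap from the HOMO of partner B to the LUMO of partner A at B3LYP-D3(BJ)/def2-SVP, 7.8 eV, is larger than the gap from the HOMO of partner A to the LUMO of partner B at B3LYP-D3(BJ)/def2-SVP, 6.3 eV. Partner A has given up 0.27 e of charge at the transition state, and partner B has taken up 0.27 e of charge at the transition state. Boron carries -0.35 e on B1 at the reactant end of the path and -0.17 e on B1 at the transition state. Oxygen carries -0.41 e on O6 at the reactant end of the path and -0.56 e on O6 at the transition state.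

That leaves your last question, the look of the transition state, so ask how far each bond has come. B1-H1 has made 46% of its change in bond order, and H1-C4 has made 44% of its change in bond order. H5-N5 has made 26% of its change in bond order, and H5-O6 has made 26% of its change in bond order. On average the four forming and breaking bonds stand at 35% of their change in bond order. The blind forecast that the transition state would be central does not hold: this is an early transition state.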